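In `[H]/N=C1/C/[C:3](=N/[H])[O:5][CH:8]1C>>[H]/N=C(/C/[CH:3]=N/[H])[C:8](C)=[O:5]`, C3 bears an imine group and is bonded to the ring oxygen O5, while C8, on the other side of O5, bears a methyl group and the former H8. In this step, as in every member of its class, a carbon-hydrogen bond forms, a carbon-hydrogen bond breaks, a carbon-oxygen bond breaks and a carbon-oxygen single bond becomes a double bond; the members are steps that start from one molecule, all from two public data sets and recomputed here. For the class it counts which bonds change and which of them share an atom, nothing else in the molecule; no member has more than 9 non-hydrogen atoms. The reactant is a five-membered ring of one oxygen and four carbons, with two exocyclic imine groups, each with a hydrogen on its nitrogen. A methylene group links the two imine carbons, and the imine carbon that is not C3 is the ring neighbour of C8. As drawn, C3 carries no hydrogen. In the step, the C8-H8 bond breaks and the C3-H8 bond forms, which carries H8 across the ring oxygen from one of its neighbours to the other. The C3-O5 bond breaks, which opens the ring, and the C8-O5 bond rises to a double bond. At the saddle point the reacting atoms C3, H8, C8 and O5 form a ring of four atoms. The product is an open chain in which C8 is a ketone carbon and C3 is an imine carbon bearing the former H8. Counted from the minimum at the reactant end of the path: electronic energies, gas phase, geometries from B3LYP-D3(BJ)/def2-SVP throughout. This step's barrier reads 91.1 kcal/mol at M06-2X/def2-TZVP and 89.1 kcal/mol at ωB97M-V/def2-TZVP, a move by -2.0 kcal/mol. The 64 steps of its class computed alike show -2.3 kcal/mol in the median for that change, eight of ten between -2.9 kcal/mol and -1.5 kcal/mol: this step lies inside that span. For a next step of this class computed alike, add the class's median to its barrier at M06-2X/def2-TZVP and allow 0.8 kcal/mol either way for the barrier at ωB97M-V/def2-TZVP: eight of ten or more of the counted steps lay inside. If nothing is added, this step's barrier at M06-2X/def2-TZVP is 2.0 kcal/mol off the one at ωB97M-V/def2-TZVP; the sum with the median, 88.8 kcal/mol, is 0.3 kcal/mol off, within the allowance. This step is itself among the 64 steps counted.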